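In `C=C/[CH:5]=[CH:2]\[CH:6]=[CH:7]/[CH2:4]OC(F)(F)F`, the carbon C4 is a methylene carbon at one end of a conjugated chain. It carries the trifluoromethoxy group through the oxygen, and H4 is one of its two hydrogens. Its neighbour in the chain is C7. At the other end of the reacting stretch stands C5, which bears a vinyl group and one hydrogen and is doubly bonded to its neighbour C2. The five carbons C4, C7, C6, C2 and C5 connect the atom that gives up H4 to the atom that takes it. The product is `C=C[CH2:5]/[CH:2]=[CH:6]\[CH:7]=[CH:4]\OC(F)(F)F`, where the vinyl group now sits on a methylene carbon and the trifluoromethoxy group on a carbon of a double bond. One bond breaks and one forms: H4-C4 breaks, and H4-C5 forms. Along the chain, C4-C7 and C6-C2 each rise to a double bond, while C7-C6 and C2-C5 each drop to a single bond.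

The saddle point of this hydrogen shift and the minima on both sides were optimised at B3LYP-D3(BJ)/def2-SVP, and every other level named here is a single point on those structures. How high is the barrier, what is the reaction energy, and how far do these numbers differ from level to level while the structures stay fixed? What follows is electronic energy at B3LYP-D3(BJ)/def2-SVP in the gas phase wherever nothing else is named, with each barrier counted from the reactant at its lowest located minimum. The passage of H4 from C4 to C5 has a 36.7 kcal/mol barrier in electronic energy above the reactant at its lowest located minimum at B3LYP-D3(BJ)/def2-SVP in the gas phase. The two sides of the step are separated by a reaction energy of 5.2 kcal/mol in electronic energy between the separate, relaxed molecules of the two sides at B3LYP-D3(BJ)/def2-SVP in the gas phase.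

The first further level differs from the geometry's own level in its basis set alone. The step now has a 38.2 kcal/mol barrier in electronic energy above the reactant at its lowest located minimum at B3LYP-D3(BJ)/def2-TZVP//B3LYP-D3(BJ)/def2-SVP in the gas phase, and its two sides show a reaction energy of 5.1 kcal/mol in electronic energy between the separate, relaxed molecules of the two sides at B3LYP-D3(BJ)/def2-TZVP//B3LYP-D3(BJ)/def2-SVP in the gas phase. Stated as a shift, going from B3LYP-D3(BJ)/def2-SVP to B3LYP-D3(BJ)/def2-TZVP//B3LYP-D3(BJ)/def2-SVP, in electronic energy in the gas phase, raises the barrier, counted from the reactant at its lowest located minimum, by 1.5 kcal/mol.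

The next level keeps that basis set and brings in another functional. On the same structures, the calculation arrives at a 35.1 kcal/mol barrier in electronic energy above the reactant at its lowest located minimum at PBE0-D3(BJ)/def2-TZVP//B3LYP-D3(BJ)/def2-SVP in the gas phase. For the two sides, the figure is a reaction energy of 4.0 kcal/mol in electronic energy between the separate, relaxed molecules of the two sides at PBE0-D3(BJ)/def2-TZVP//B3LYP-D3(BJ)/def2-SVP in the gas phase. Against the starting level, going from B3LYP-D3(BJ)/def2-SVP to PBE0-D3(BJ)/def2-TZVP//B3LYP-D3(BJ)/def2-SVP, in electronic energy in the gas phase, lowers the barrier, counted from the reactant at its lowest located minimum, by 1.6 kcal/mol.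

One further functional remains, again with that basis set. Here the hydrogen shift has a 38.8 kcal/mol barrier in electronic energy above the reactant at its lowest located minimum at ωB97M-V/def2-TZVP//B3LYP-D3(BJ)/def2-SVP in the gas phase, and the step carries a reaction energy of 3.1 kcal/mol in electronic energy between the separate, relaxed molecules of the two sides at ωB97M-V/def2-TZVP//B3LYP-D3(BJ)/def2-SVP in the gas phase. Finally, going from B3LYP-D3(BJ)/def2-SVP to ωB97M-V/def2-TZVP//B3LYP-D3(BJ)/def2-SVP, in electronic energy in the gas phase, raises the barrier, counted from the reactant at its lowest located minimum, by 2.1 kcal/mol.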